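`C[Si:1](C)(C)[C@@H:6]1[CH:7]=[CH:9][CH:3]=[C:8]1F`

Start with the drawing. The five ring carbons run C6, C7, C9, C3, C8 and close back on C6. In the fluoro reactant `C[Si:1](C)(C)[C@@H:6]1[CH:7]=[CH:9][CH:3]=[C:8]1F` the trimethylsilyl group sits on C6, which also keeps one hydrogen. C8 is the direct ring neighbour of C6, and it carries the group that varies: fluoro here, 2-furyl in `C[Si](C)(C)[C@@H]1C=CC=C1c1ccco1`. Everything else is the same in the two molecules.

The labelled step for the fluoro member: `C[Si:1](C)(C)[C@@H:6]1[CH:7]=[CH:9][CH:3]=[C:8]1F>>C[Si:1](C)(C)[C@:8]1(F)[CH:6]=[CH:7][CH:9]=[CH:3]1`. Si1-C8 forms and Si1-C6 breaks. In the ring, C6-C7 rises to a double bond, and C3-C9 rises to a double bond as well. C8-C3 drops to a single bond, and C9-C7 drops to a single bond too. So the varied group stands directly on an atom that takes up a new bond, and the silicon ends on the same carbon as that group.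

The forecaster pictured silicon bridging C6 and C8 in the transition state, with the ring taking on anion character. A 2-furyl group on C8 should delocalize that charge and should stay conjugated with the ring. Fluorine should repel the same charge with its lone pairs and would offer no delocalization of it. The forecaster thought the fluoro reactant would get no compensating destabilization. The forecaster expected the 2-furyl member to have the lower barrier, and it guessed a definite gap between the two.

Barriers are counted from the reactant at its lowest located minimum; unless something else is named they are given in electronic energy, in the gas phase, at ωB97M-V/def2-TZVP//B3LYP-D3(BJ)/def2-SVP. The blind forecast that the 2-furyl member would have the lower barrier holds: the barrier in electronic energy above the reactant at its lowest located minimum at ωB97M-V/def2-TZVP//B3LYP-D3(BJ)/def2-SVP in the gas phase for the 2-furyl member, 15.4 kcal/mol, is lower than that for the fluoro member, 18.8 kcal/mol. On the size of the gap, the blind forecast of 3.0 kcal/mol for the gap by which the 2-furyl member would lie below the other, both barriers taken in electronic energy above the reactant at its lowest located minimum at ωB97M-V/def2-TZVP//B3LYP-D3(BJ)/def2-SVP in the gas phase, came out 0.4 kcal/mol too small, which counts as a hit. The barrier in electronic energy above the reactant at its lowest located minimum at ωB97M-V/def2-TZVP//B3LYP-D3(BJ)/def2-SVP in the gas phase of the fluoro member lies 3.4 kcal/mol above that of the 2-furyl member.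

Now the two transition states, bond by bond. By bond order is meant the Wiberg bond order in the IAO basis, by charge the IAO charge, at B3LYP-D3(BJ)/def2-SVP. The bond to ask about next is Si1-C8, the one that reaches the varied group, with Si1-C6 beside it. In the fluoro member, Si1-C8 at the transition state of the fluoro member, 2.22 Å, is shorter than Si1-C6, 2.26 Å. For the 2-furyl member, Si1-C8 at the transition state of the 2-furyl member, 2.24 Å, and Si1-C6, 2.25 Å, are about the same. The two members are about the same in the Si1-C8 distance, the Si1-C6 distance and the charge on Si1, all at the transition state. On position along the path, the transition state is central in both members.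

Then the charges on the ring carbons that trade the silicon. At the atom with the varied group, the charge on C8 at the transition state of the 2-furyl member, -0.11 e, is more negative than that at the transition state of the fluoro member, 0.19 e. C6, the carbon that holds silicon in the reactant, shows -0.26 e on C6 at the transition state of the fluoro member and -0.24 e on C6 at the transition state of the 2-furyl member.

Where the step ends, the reaction energy in electronic energy between the separate, relaxed molecules of the two sides at ωB97M-V/def2-TZVP//B3LYP-D3(BJ)/def2-SVP in the gas phase for the fluoro member, 8.0 kcal/mol, is higher than that for the 2-furyl member, 5.3 kcal/mol.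

One last look at the barriers, on the geometry's own footing. The barrier in electronic energy above the reactant at its lowest located minimum at B3LYP-D3(BJ)/def2-SVP in the gas phase for the fluoro member, 20.2 kcal/mol, is higher than that for the 2-furyl member, 17.4 kcal/mol.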